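`C[C:1](=[O:2])[C:8](c1ccccn1)=[C:5]=[O:10].C[C:4]#[C:6]C`

A methyl group sits on C1 beside the carbonyl oxygen O2, and a pyridine ring sits on C8. C8 is doubly bonded to C5, and C5 is doubly bonded to O10. In the alkyne, C4 and C6 each bear one methyl group. Drawn in full, with its labels, the step is `C[C:1](=[O:2])[C:8](c1ccccn1)=[C:5]=[O:10].C[C:4]#[C:6]C>>C[c:1]1[o:2][c:4](C)[c:6](C)[c:5](=[O:10])[c:8]1-c1ccccn1`.

The step drawn here, read from left to right, is a [4+2] cycloaddition of an alpha-oxoketene with an alkyne to a 4H-pyran-4-one.

Two bonds form, O2-C4 and C5-C6. C1-C8 rises to a double bond. O2-C1 drops to a single bond, and C8-C5 drops to a single bond. The triple bond C4-C6 drops to a double bond. The product holds a six-membered ring with one oxygen atom in it.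

Three questions stay open. How high is the saddle point between these structures? From where is that height counted? What happens to the number when the method of calculation changes?

The height comes first, and it needs a convention. Energies are given in electronic energy at ωB97M-V/def2-TZVP//B3LYP-D3(BJ)/def2-SVP in the gas phase, unless something else is named, and a barrier is counted from the separated molecules. The saddle point stands at a barrier of 23.8 kcal/mol in electronic energy above the separated molecules at ωB97M-V/def2-TZVP//B3LYP-D3(BJ)/def2-SVP in the gas phase.

The two partners also form a complex, the minimum at the reactant end of the path, and that minimum is a starting point of its own. The same saddle point carries a barrier of 26.8 kcal/mol in electronic energy above the complex of the two partners at ωB97M-V/def2-TZVP//B3LYP-D3(BJ)/def2-SVP in the gas phase. How far apart do the two zeros lie on the method that produced the structures? Counted from the complex of the two partners the barrier in electronic energy at B3LYP-D3(BJ)/def2-SVP in the gas phase is 4.0 kcal/mol higher than counted from the separated molecules. One caution: in a basis of this size each partner borrows the other's basis functions once the two are close, which lowers the complex and the transition state by a few kcal/mol against the separated molecules (basis-set superposition).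

What happens when the structures stay and the method changes? Keeping the structures of the saddle point and of the minima on both sides as B3LYP-D3(BJ)/def2-SVP gave them, the barrier in electronic energy above the separated molecules in the gas phase is 17.7 kcal/mol at B3LYP-D3(BJ)/def2-SVP, 22.9 kcal/mol at M06-2X/6-311+G(d,p), 16.3 kcal/mol at PBE0-D3(BJ)/def2-SVP, 25.1 kcal/mol at ωB97X-D/def2-TZVP and 23.8 kcal/mol at ωB97M-V/def2-TZVP.

Each method can also be read against the one that made the geometries. Set against B3LYP-D3(BJ)/def2-SVP, M06-2X/6-311+G(d,p)//B3LYP-D3(BJ)/def2-SVP raises the barrier, counted from the separated molecules, by 5.3 kcal/mol, both in electronic energy in the gas phase. Next, set against B3LYP-D3(BJ)/def2-SVP, PBE0-D3(BJ)/def2-SVP//B3LYP-D3(BJ)/def2-SVP lowers the barrier, counted from the separated molecules, by 1.3 kcal/mol, both in electronic energy in the gas phase. And for the third, set against B3LYP-D3(BJ)/def2-SVP, ωB97X-D/def2-TZVP//B3LYP-D3(BJ)/def2-SVP raises the barrier, counted from the separated molecules, by 7.4 kcal/mol, both in electronic energy in the gas phase.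

Does a continuum around the molecules move the barrier? Going from the gas phase to a conductor-like polarizable continuum model of acetonitrile at B3LYP-D3(BJ)/def2-SVP, in electronic energy, moves the barrier, counted from the separated molecules, by 0.3 kcal/mol, which counts as about the same. For the second model of that solvent, going from the gas phase to the SMD (solvation model based on density) continuum model of acetonitrile at B3LYP-D3(BJ)/def2-SVP, in electronic energy, moves the barrier, counted from the separated molecules, by 0.9 kcal/mol, which counts as about the same. A different solvent comes next: going from the gas phase to a conductor-like polarizable continuum model of toluene at B3LYP-D3(BJ)/def2-SVP, in electronic energy, moves the barrier, counted from the separated molecules, by 0.2 kcal/mol, which counts as about the same. With its second model, going from the gas phase to the SMD (solvation model based on density) continuum model of toluene at B3LYP-D3(BJ)/def2-SVP, in electronic energy, moves the barrier, counted from the separated molecules, by 1.0 kcal/mol, which counts as about the same.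

Where does the step lead? The path closes with a reaction energy of -55.5 kcal/mol in electronic energy between the minima at the two ends of the path at B3LYP-D3(BJ)/def2-SVP in the gas phase. The step shows a reaction energy of -51.3 kcal/mol in electronic energy between the minima at the two ends of the path at ωB97M-V/def2-TZVP//B3LYP-D3(BJ)/def2-SVP in the gas phase.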